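`C[C:7]([CH:3]=[CH2:4])=[CH2:8].CN(C)C(=O)[CH:2]=[CH2:6]`

Six atoms make up the ring in which the bonds change: C4, C3, C7 and C8 of the diene, and C6 and C2 of the partner `[CH2:6]=[CH:2]C(=O)N(C)C`, whose dimethylamide group stands on C2. Two new bonds close this ring, C4-C6 and C8-C2. C3-C7 rises to a double bond, while C4-C3, C7-C8 and C6-C2 each drop to a single bond. Two reactions are compared, and they differ in one group, the one on C7: the methyl member starts from the diene `[CH2:4]=[CH:3][C:7](=[CH2:8])C`, the fluoro member from the diene `[CH2:4]=[CH:3][C:7](=[CH2:8])F`. C7 belongs to the ring of reacting atoms and gains no new bond of its own. Its neighbour C8 gains C8-C2, and C4, the end of C4-C6, lies two bonds from C7, beyond C3. What does the exchange of methyl for fluoro do to the barrier? Does it touch C8-C2, the new bond beside the group, or does it reach C4-C6 as well? And does the charge on any reacting atom respond?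

For the barrier, what follows is electronic energy at ωB97M-V/def2-TZVP on geometries from B3LYP-D3(BJ)/def2-SVP in the gas phase wherever nothing else is named, with each barrier counted from the separated molecules. In the calculation, going from the methyl member to the fluoro member raises the barrier in electronic energy above the separated molecules at ωB97M-V/def2-TZVP//B3LYP-D3(BJ)/def2-SVP in the gas phase by 1.2 kcal/mol, from 16.6 kcal/mol to 17.8 kcal/mol. A second pair of barrier values stands beside the first: the barrier in electronic energy above the separated molecules at B3LYP-D3(BJ)/def2-SVP in the gas phase for the methyl member, 9.3 kcal/mol, is lower than that for the fluoro member, 10.9 kcal/mol.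

The transition states come next, and bond orders are Wiberg bond orders in the IAO basis and charges are IAO charges, at B3LYP-D3(BJ)/def2-SVP. How far has each one travelled on the way to the product? The transition state is early in both members. The new bond beside the group is C8-C2, and each member is read with C4-C6 next to it. For the methyl member, C8-C2 at the transition state of the methyl member, 2.44 Å, is longer than C4-C6, 2.08 Å, and at the transition state of the methyl member, C8-C2 is less advanced than C4-C6. Turning to the fluoro member, C4-C6 at the transition state of the fluoro member, 2.08 Å, is shorter than C8-C2, 2.44 Å. Across the pair, the two members are about the same in the C4-C6 distance, the C8-C2 distance, the charge on C4, the charge on C6 and the charge on C2, all at the transition state.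

Each member ends in a six-membered ring, `C[C:7]1=[CH:3][CH2:4][CH2:6][C@@H:2](C(=O)N(C)C)[CH2:8]1` and `CN(C)C(=O)[C@H:2]1[CH2:6][CH2:4][CH:3]=[C:7](F)[CH2:8]1`, with the group still on C7, now part of the double bond C3-C7. As computed, the reaction energy in electronic energy between the separate, relaxed molecules of the two sides at ωB97M-V/def2-TZVP//B3LYP-D3(BJ)/def2-SVP in the gas phase for the methyl member, -47.9 kcal/mol, and that for the fluoro member, -48.1 kcal/mol, are about the same.

C8 is the reacting atom beside the group, and its charge remains to be compared. The charge on C8 at the transition state of the fluoro member, -0.32 e, is more negative than that at the transition state of the methyl member, -0.27 e. Does the charge on C8 at the transition state go along with the barrier here? In this pair the lower barrier in electronic energy above the separated molecules at ωB97M-V/def2-TZVP//B3LYP-D3(BJ)/def2-SVP in the gas phase goes with the less negative charge on C8 at the transition state.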